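In `CCC(=O)[C:6](/[CH:2]=[N:3]/C)=[C:8](C)[CH3:9]>>CCC(=O)/[C:6](=[CH:2]/[NH:3]C)[C:8](C)=[CH2:9]`, C6 of the reactant bears a propanoyl group, bonded through its carbonyl carbon, and is double-bonded to C8. C8 bears two methyl groups, one of which is C9. The neighbour of C6 on the other side is C2, which bears one hydrogen and is double-bonded to N3, and N3 bears a methyl group. The step drawn here, read from left to right, is a [1,5] sigmatropic shift of hydrogen from a methyl group, cis to the imine carbon and facing the lone pair of nitrogen, to the nitrogen of a 1-azadiene, giving a dienamine. The atoms C9, C8, C6, C2 and N3 make an open chain of five heavy atoms, with H9 on C9 at one end and the lone pair of N3 at the other. The H9-C9 bond breaks and the H9-N3 bond forms. In the same step C9-C8 rises to a double bond, C8-C6 drops to a single bond, C6-C2 rises to a double bond and C2-N3 drops to a single bond. New in the product are the methylene end at C9, which now bears two hydrogens, and the N-H bond at N3, which now bears the former H9, its methyl group and C2. The geometries come from B3LYP-D3(BJ)/def2-SVP; the barriers, electronic energies in the gas phase, count from the reactant at its lowest located minimum. At B3LYP-D3(BJ)/def2-SVP this step's barrier is 20.4 kcal/mol, at ωB97M-V/def2-TZVP 26.2 kcal/mol: a move by +5.8 kcal/mol. The median move among 193 steps of its class computed alike is +4.1 kcal/mol; eight of ten of those steps lie between +3.4 kcal/mol and +4.7 kcal/mol: this step lies over the upper end of that span. For a next step computed alike expect the barrier at ωB97M-V/def2-TZVP within 0.7 kcal/mol of its barrier at B3LYP-D3(BJ)/def2-SVP plus the class's median: the sum lay that near in eight of ten or more of the steps counted. This step's own two misses: 5.8 kcal/mol with nothing added, 1.7 kcal/mol with the median added (24.5 kcal/mol against 26.2 kcal/mol); the second is outside the allowance. The 193 steps counted include this step.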